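Which groups sit at the reacting atoms of `C1CC[CH:9]=[N+:8]([O-:4])C1.C[N:6]=[CH2:2]>>C[N:6]1[O:4][N:8]2CCCC[C@@H:9]2[CH2:2]1`? The left side holds two molecules. The nitrone `[O-:4][N+:8]1=[CH:9]CCCC1` is a six-membered ring of five carbons and N8. C9 is double-bonded to N8 and carries one hydrogen and a ring methylene group. N8 has a formal positive charge and carries O4, which has a formal negative charge, and a second ring methylene group. The imine `[CH2:2]=[N:6]C` has a methyl group on N6, and C2 is a methylene end, double-bonded to N6.

As drawn, from left to right, this step is a 1,3-dipolar cycloaddition of a nitrone to an imine.

This way round is one of two ways in which these two partners could add; calculation alone does not settle which way such partners take in an experiment.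

Which bonds change? Two bonds form: C9-C2 joins the ring carbon of the nitrone to the methylene end of the imine, and O4-N6 joins the oxygen of the nitrone to the nitrogen of the imine. C9-N8 drops to a single bond, and C2-N6 drops to a single bond.

What is new in the product `C[N:6]1[CH2:2][C@H:9]2CCCC[N:8]2[O:4]1`? A five-membered ring of N6, O4, N8, C9 and C2 shares the N8 and C9 edge with the six-membered ring. C9 is now a stereocentre bearing one hydrogen and C2, O4 links two nitrogens, and neither N8 nor O4 has a formal charge.

In this class two molecules meet at the saddle point; its barriers here are measured from the separated molecules, at B3LYP-D3(BJ)/def2-SVP, on that level's own geometries and harmonic frequencies, each gas ideal at 1 atm, 298.15 K. Three terms lead from the electronic barrier to the free energy of activation: zero-point energy, thermal enthalpy, and minus the temperature times the entropy, each as a change. This step has an electronic barrier of 11.7 kcal/mol; in free energy it stands at 26.3 kcal/mol: a correction of +14.6 kcal/mol. By itself the entropy term is +13.6 kcal/mol: two molecules that moved freely are one unit at the saddle point, and that motion is now vibration. +15.0 kcal/mol is the median correction over 65 of the class's steps, and +14.4 kcal/mol to +15.8 kcal/mol holds four in five of them; the step told here lies inside that range. The rule to carry over: electronic barrier plus 15.0 kcal/mol gives the barrier in free energy, within 0.8 kcal/mol for at least four in five counted steps. Here: 11.7 kcal/mol plus 15.0 kcal/mol makes 26.7 kcal/mol, against 26.3 kcal/mol computed: 0.4 kcal/mol apart, inside the margin.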